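On seeing the structures, the forecaster thought of the anionic nitrogen as the place where everything would start. The reaction as drawn is `O=[C:4]([CH3:7])[N-:2][O:1][C:5](=O)C(F)F>>O=[C:4]=[N:2][CH3:7].O=[C:5](C(F)F)[O-:1]`. The step drawn here, read from left to right, is a Lossen rearrangement of an O-acyl hydroxamate anion to an isocyanate and a carboxylate ion. In the reactant `[CH3:7][C:4](=O)[N-:2][O:1][C:5](=O)C(F)F`, N2 carries the negative charge and stands between two neighbours. One is C4, a carbonyl carbon that also bears the methyl carbon C7. The other is O1, the oxygen of an ester group whose acyl carbon C5 bears a difluoromethyl group. Three bonds are drawn as changing: C7-N2 forms, and C7-C4 and N2-O1 break. The products are `[CH3:7][N:2]=[C:4]=O` and `O=[C:5]([O-:1])C(F)F`. In the first of these, C4 stands between its oxygen and N2, and N2 bears the methyl carbon C7. C4-N2 rises to a double bond in that product. O1 stays on C5 and becomes an oxygen of the carboxylate.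

The forecaster reasoned that the nitrogen lone pair would push electron density toward the carbon-nitrogen bond. It reasoned that the methyl group would migrate from C4 to N2 with its electron pair, and that the N2-O1 bond should break in the same event. The forecaster pictured the methyl group bridging C4 and N2 at the transition state. The forecaster argued that the difluoromethyl group would make the departing carboxylate a stabilized anion, and that this should ease the loss of the nitrogen-oxygen bond. The forecaster judged the methyl group a poor migrator that would push the barrier back up. It concluded that the two effects would offset each other in its estimate of the barrier. The forecaster expected the forming C7-N2 bond to be still long at the transition state. It expected the good leaving group to help stretch N2-O1 past its normal length, short of complete cleavage. The forecaster reasoned that neither the isocyanate nor the carboxylate would yet have formed at the transition state, so that this point should sit in the middle of the path.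

The calculation takes up these points one at a time. The transition state carries a single imaginary frequency of 517i cm-1, and the path has a single stage. The optimised structure shows C7-N2 at 2.03 Å at the transition state; the forecast of 2.05 Å for C7-N2 was 0.02 Å too long, which counts as a hit. The same bond closes the path with C7-N2 at 1.43 Å at the product end of the path. For the bond to O1 the computed path offers N2-O1 at 1.47 Å at the reactant end of the path and N2-O1 at 2.17 Å at the transition state. The forecast of 1.95 Å for N2-O1 was 0.22 Å too short. Between C7 and C4 the calculation has C7-C4 at 1.52 Å at the reactant end of the path and C7-C4 at 1.69 Å at the transition state.

How far has each bond come? Bond orders are Wiberg bond orders in the IAO basis and charges are IAO charges, at B3LYP-D3(BJ)/ma-def2-SVP (with p functions on hydrogen). The three bonds drawn as changing appear as C7-N2 with a bond order of 0.32 at the transition state, C7-C4 with a bond order of 0.61 and N2-O1 with a bond order of 0.23. Beside them the optimised structure has C4-N2 with a bond order of 1.71 and O1-C5 with a bond order of 1.42. N2-O1 has covered 74% of the way to its product bond order. C7-N2 has covered 31% of the way to its product bond order, and C7-C4 has covered 38% of the way to its product bond order. On average the three forming and breaking bonds stand at 48% of their change in bond order, with a synchronicity of 0.72 at the transition state. The blind forecast that the transition state would be central holds: this is a central transition state. At the transition state, N2-O1 is further along than C7-N2, and N2-O1 is further along than C7-C4 at the transition state. Of the stretching of the three forming and breaking bonds in the imaginary mode, N2-O1 makes up 48%.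

The charges belong to the same atoms. The ester oxygen has O1 with a charge of -0.27 e at the reactant end of the path and O1 with a charge of -0.56 e at the transition state. The nitrogen has N2 with a charge of -0.40 e at the reactant end of the path and N2 with a charge of -0.28 e at the transition state.

That leaves the energies. Unless something else is named, an energy here is a free energy (harmonic, 1 atm) at PBE0-D3(BJ)/def2-TZVP on geometries from B3LYP-D3(BJ)/ma-def2-SVP (with p functions on hydrogen) in a conductor-like polarizable continuum model of water, and a barrier is counted from the minimum at the reactant end of the path; the geometries were optimised in that medium too. The step as a whole comes out as a -40.2 kcal/mol reaction energy in free energy (harmonic, 1 atm) between the minima at the two ends of the path at PBE0-D3(BJ)/def2-TZVP//B3LYP-D3(BJ)/ma-def2-SVP (with p functions on hydrogen) in a conductor-like polarizable continuum model of water. To get there the reactant must pass a barrier in free energy (harmonic, 1 atm) above the minimum at the reactant end of the path at PBE0-D3(BJ)/def2-TZVP//B3LYP-D3(BJ)/ma-def2-SVP (with p functions on hydrogen) in a conductor-like polarizable continuum model of water that comes to 21.4 kcal/mol. The blind forecast of 23.0 kcal/mol for the barrier in free energy (harmonic, 1 atm) above the minimum at the reactant end of the path at PBE0-D3(BJ)/def2-TZVP//B3LYP-D3(BJ)/ma-def2-SVP (with p functions on hydrogen) in a conductor-like polarizable continuum model of water was 1.6 kcal/mol too high, which counts as a hit.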